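Here are the bonds to watch in `C[Se:3]c1c(F)c(F)c(F)c(F)c1F.C[C:7](=[O:8])[O:1][OH:4]>>C[Se@:3](c1c(F)c(F)c(F)c(F)c1F)=[O:4].C[C:7]([OH:8])=[O:1]`: Se3-O4 and H4-O8 form, O4-H4 and O4-O1 break. Read it atom by atom. Se3 carries a methyl group and a pentafluorophenyl ring, and both stay on it. O4 holds H4 and is bonded to O1, and O1 is bonded to the carbonyl carbon C7, whose double bond goes to O8. So O4 leaves the peroxide for Se3, and H4 leaves O4 for O8. In the acid that remains, C7-O8 drops to a single bond and O1-C7 rises to a double bond.

The step drawn here, read from left to right, is an oxidation of a selenide to the selenoxide by a peracid.

What do you want to know about it? How high is the barrier, from which starting point do you count it, and does the number stay put when the method changes? Take those in turn.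

What follows is electronic energy at ωB97M-V/def2-TZVP on geometries from B3LYP-D3(BJ)/def2-SVP in the gas phase, with each barrier counted from the separated molecules, wherever nothing else is named. How high, then, is the saddle point? The calculation finds an 18.5 kcal/mol barrier above the separated molecules, in electronic energy at ωB97M-V/def2-TZVP//B3LYP-D3(BJ)/def2-SVP in the gas phase.

Now move the start of the count. The two partners also form a complex, and that minimum is a zero as well. From there the same saddle point carries a 24.8 kcal/mol barrier above the complex of the two partners, in electronic energy at ωB97M-V/def2-TZVP//B3LYP-D3(BJ)/def2-SVP in the gas phase. How far apart are the two starting points? Counted from the complex of the two partners the barrier in electronic energy at B3LYP-D3(BJ)/def2-SVP in the gas phase is 10.0 kcal/mol higher than counted from the separated molecules. One caution: in a basis of this size each partner borrows the other's basis functions once the two are close, which lowers the complex and the transition state by a few kcal/mol against the separated molecules (basis-set superposition).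

Next, hold the structures still and change only the method for the energy. With the saddle point and the minima on both sides kept as optimised at B3LYP-D3(BJ)/def2-SVP, the barrier in electronic energy above the separated molecules in the gas phase comes to 6.8 kcal/mol at B3LYP-D3(BJ)/def2-SVP, 18.2 kcal/mol at ωB97X-D/def2-SVP, 18.2 kcal/mol at ωB97X-D/def2-TZVP and 18.5 kcal/mol at ωB97M-V/def2-TZVP. What does each shift come to, against the level that made the geometries? With B3LYP-D3(BJ)/def2-SVP as the reference, ωB97X-D/def2-SVP//B3LYP-D3(BJ)/def2-SVP gives a barrier, counted from the separated molecules, that is 11.4 kcal/mol higher, in electronic energy in the gas phase. Alongside it, with B3LYP-D3(BJ)/def2-SVP as the reference, ωB97X-D/def2-TZVP//B3LYP-D3(BJ)/def2-SVP gives a barrier, counted from the separated molecules, that is 11.4 kcal/mol higher, in electronic energy in the gas phase.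

Last come the continuum models, two for each of two solvents. The barrier, counted from the separated molecules, falls by 3.1 kcal/mol on the way from the gas phase into a conductor-like polarizable continuum model of acetonitrile, at B3LYP-D3(BJ)/def2-SVP, in electronic energy. With the second model of that solvent, the barrier, counted from the separated molecules, falls by 2.6 kcal/mol on the way from the gas phase into the SMD (solvation model based on density) continuum model of acetonitrile, at B3LYP-D3(BJ)/def2-SVP, in electronic energy. Now the other solvent: the barrier, counted from the separated molecules, falls by 1.5 kcal/mol on the way from the gas phase into a conductor-like polarizable continuum model of toluene, at B3LYP-D3(BJ)/def2-SVP, in electronic energy. In its second model, the barrier, counted from the separated molecules, moves by 0.8 kcal/mol on the way from the gas phase into the SMD (solvation model based on density) continuum model of toluene, at B3LYP-D3(BJ)/def2-SVP, in electronic energy: the two values count as about the same.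

Where does the step lead once it passes the saddle point? The path ends with a reaction energy of -32.4 kcal/mol between the minima at the two ends of the path, in electronic energy at B3LYP-D3(BJ)/def2-SVP in the gas phase. The step also shows a reaction energy of -34.9 kcal/mol between the minima at the two ends of the path, in electronic energy at ωB97M-V/def2-TZVP//B3LYP-D3(BJ)/def2-SVP in the gas phase.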